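Which bonds have to be made and broken in this step, and how far does its barrier depend on the kind of calculation?

Start from the drawing: `CC(C)(C)[C:4](/[CH:5]=[CH:3]\[CH:1]=[CH2:2])=[C:6]=O>>CC(C)(C)[C:4]1=[CH:5][CH:3]=[CH:1][CH2:2][C:6]1=O`. As drawn, from left to right, this step is a six-electron ring closure of a dienylketene to a cyclohexa-2,4-dienone. One new bond has to be made: C6-C2 forms. No bond has to be broken outright. In the reactant, `CC(C)(C)[C:4](/[CH:5]=[CH:3]\[CH:1]=[CH2:2])=[C:6]=O`, C6 is the central carbon of the ketene unit: it carries the oxygen by a double bond and is joined to C4 by a second double bond. C4 also bears the tert-butyl group and the chain that starts at C5. That chain has the C5-C3 double bond, drawn cis, the C3-C1 single bond and the C1-C2 double bond, and C2 is the methylene end, with two hydrogens. C6-C4 drops to a single bond, C5-C3 drops to a single bond, and C1-C2 drops to a single bond. C4-C5 rises to a double bond, and C3-C1 rises to a double bond. The product, `CC(C)(C)[C:4]1=[CH:5][CH:3]=[CH:1][CH2:2][C:6]1=O`, carries a new six-membered ring: C2 is now a ring methylene, C6 is a ring carbonyl carbon bonded to C2 and C4, and C4 bears the tert-butyl group on a ring double bond.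

Barriers from the reactant at its lowest located minimum, in electronic energy, in the gas phase, on geometries optimised at B3LYP-D3(BJ)/def2-SVP. -2.0 kcal/mol: by so much this step's barrier moves from B3LYP/def2-SVP, 13.6 kcal/mol, to B3LYP-D3(BJ)/def2-SVP, 11.6 kcal/mol. Eight of ten of the 115 steps of its class computed alike show a move between -3.6 kcal/mol and -1.0 kcal/mol, with a median of -2.0 kcal/mol: this step lies inside that span. For a next step of this class computed alike, add the class's median to its barrier at B3LYP/def2-SVP and allow 1.6 kcal/mol either way for the barrier at B3LYP-D3(BJ)/def2-SVP: the sum lay that near in eight of ten or more of the steps counted. Taken as it is, this step's barrier at B3LYP/def2-SVP misses the one at B3LYP-D3(BJ)/def2-SVP by 2.0 kcal/mol; once the median is added the distance is 0.0 kcal/mol (the sum: 11.6 kcal/mol): within the allowance. The 115 steps counted include this step.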